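How high is the barrier of the step `CO[C:6]1=[C:1](C=O)[C@H:5]2CC[C@@H:2]1[C:8]2=[O:4]>>CO[C:6]1=[CH:2]CC[CH:5]=[C:1]1C=O.[C-:8]#[O+:4]`, and what does the quoted number depend on?

In the reactant, a ketone carbon, C8 with its oxygen O4, is bonded to the two ring carbons C2 and C5. C5 is bonded to C1, which bears the aldehyde group, and C2 is bonded to C6, which bears the methoxy group. C1 and C6 are joined by a double bond, and a two-carbon chain closes the six-membered ring between C2 and C5. Across the arrow, C5-C8 and C2-C8 break, and C8 departs with O4 as carbon monoxide. C5-C1 rises to a double bond, C6-C2 rises to a double bond, C8-O4 rises to a triple bond and C1-C6 drops to a single bond.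

As drawn, from left to right, this step is a cheletropic loss of carbon monoxide from a cyclic ketone to a diene.

The forecaster reasoned that both bridge bonds would break at once in an allowed cyclic reorganisation of six electrons. It thought that the alkene between C1 and C6 would take part and make the step easy. It expected the methoxy group on C6 to act as a strong donor and the aldehyde on C1 as an acceptor. The forecaster argued that this push and pull should ease the reorganisation and lower the barrier slightly. The forecaster expected the conjugated diene and the very strong bond of carbon monoxide to outweigh the trade of two carbon-carbon single bonds for one pi bond. It concluded that the step should run downhill in electronic energy.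

How high, then, is the saddle point? Energies are given in electronic energy at ωB97M-V/def2-TZVP//B3LYP-D3(BJ)/def2-SVP in the gas phase, unless something else is named, and a barrier is counted from the reactant at its lowest located minimum. For this saddle point the calculation finds a barrier in electronic energy above the reactant at its lowest located minimum at ωB97M-V/def2-TZVP//B3LYP-D3(BJ)/def2-SVP in the gas phase that comes to 36.8 kcal/mol. The blind forecast of 30.0 kcal/mol for the barrier in electronic energy above the reactant at its lowest located minimum at ωB97M-V/def2-TZVP//B3LYP-D3(BJ)/def2-SVP in the gas phase was 6.8 kcal/mol too low.

The choice of method comes next: keeping the structures of the saddle point and of the minima on both sides as B3LYP-D3(BJ)/def2-SVP gave them, the barrier in electronic energy above the reactant at its lowest located minimum in the gas phase is 35.2 kcal/mol at B3LYP-D3(BJ)/def2-SVP, 34.1 kcal/mol at B3LYP/6-31G(d), 42.5 kcal/mol at ωB97X-D/def2-SVP and 36.8 kcal/mol at ωB97M-V/def2-TZVP. Seen as a shift, going from B3LYP-D3(BJ)/def2-SVP to B3LYP/6-31G(d)//B3LYP-D3(BJ)/def2-SVP, in electronic energy in the gas phase, lowers the barrier, counted from the reactant at its lowest located minimum, by 1.1 kcal/mol. Likewise, going from B3LYP-D3(BJ)/def2-SVP to ωB97X-D/def2-SVP//B3LYP-D3(BJ)/def2-SVP, in electronic energy in the gas phase, raises the barrier, counted from the reactant at its lowest located minimum, by 7.3 kcal/mol.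

Continuum media come last. First, going from the gas phase to a conductor-like polarizable continuum model of acetonitrile at B3LYP-D3(BJ)/def2-SVP, in electronic energy, moves the barrier, counted from the reactant at its lowest located minimum, by 0.3 kcal/mol, which counts as about the same. Next, going from the gas phase to the SMD (solvation model based on density) continuum model of acetonitrile at B3LYP-D3(BJ)/def2-SVP, in electronic energy, raises the barrier, counted from the reactant at its lowest located minimum, by 1.3 kcal/mol. Then, going from the gas phase to a conductor-like polarizable continuum model of toluene at B3LYP-D3(BJ)/def2-SVP, in electronic energy, moves the barrier, counted from the reactant at its lowest located minimum, by 0.2 kcal/mol, which counts as about the same. Finally, going from the gas phase to the SMD (solvation model based on density) continuum model of toluene at B3LYP-D3(BJ)/def2-SVP, in electronic energy, raises the barrier, counted from the reactant at its lowest located minimum, by 1.2 kcal/mol.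

The step has a reaction energy in electronic energy between the minima at the two ends of the path at ωB97M-V/def2-TZVP//B3LYP-D3(BJ)/def2-SVP in the gas phase that comes to 6.0 kcal/mol. The calculation also reports a reaction energy in electronic energy between the minima at the two ends of the path at B3LYP-D3(BJ)/def2-SVP in the gas phase that comes to 8.7 kcal/mol. The products give a reaction energy in electronic energy between the separate, relaxed molecules of the two sides at ωB97M-V/def2-TZVP//B3LYP-D3(BJ)/def2-SVP in the gas phase that comes to 7.5 kcal/mol. The blind forecast of -20.0 kcal/mol for the reaction energy in electronic energy between the separate, relaxed molecules of the two sides at ωB97M-V/def2-TZVP//B3LYP-D3(BJ)/def2-SVP in the gas phase was 27.5 kcal/mol too low.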